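`CC(C)(c1c(F)c(F)c(F)c(F)c1F)[S@@H+:3][SiH2-:7]`

Si7-H3 to make, S3-H3 to break, both read off this drawing: `CC(C)(c1c(F)c(F)c(F)c(F)c1F)[S@@H+:3][SiH2-:7]>>CC(C)(c1c(F)c(F)c(F)c(F)c1F)[S:3][SiH3:7]`.

As drawn, from left to right, this step is a shift of a hydrogen from sulfur to silicon in the Lewis adduct of a silylene with a single thiol molecule, the second half of the insertion into the S-H bond, computed in the gas phase.

Reactant first, left of the arrow. S3 carries three bonds, to H3, to Si7 and to a carbon of the organic part, and it bears a formal positive charge. The drawing also marks a configuration at S3. Si7 has three bonds as well, to S3 and to two hydrogens of its own, and it bears a formal negative charge. The two charges sit on neighbouring atoms and cancel, leaving the molecule neutral overall. The carbon on S3 holds two methyl groups and an aryl ring. That ring has six carbons: one is joined to the carbon on S3, and the other five each carry a fluorine.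

Now the product, right of the arrow. S3 has two bonds, to that carbon and to Si7, and no formal charge. The configuration mark at S3 is gone from the drawing. Si7 has four bonds, to S3, to the former H3 and to its two original hydrogens, and it has no formal charge either. H3 is the atom that passes from one partner to another, leaving S3 for Si7.

Barriers are told in electronic energy, at B3LYP-D3(BJ)/def2-SVP; barriers are heights above the reactant at its lowest located minimum; no structure was relaxed in a solvent model: each such model acts on the gas-phase geometries as they are. The barrier of this step is 18.4 kcal/mol in the gas phase, 21.8 kcal/mol in a conductor-like polarizable continuum model of acetonitrile, and the shift is +3.4 kcal/mol. Among the steps counted for the class, 141 in all, a median shift of +3.7 kcal/mol is found, and a span of +2.8 kcal/mol to +4.6 kcal/mol for eight of ten; this step belongs to those counted and lies within that span. As for a further step of this class, the estimate of the barrier in the conductor-like model of acetonitrile is the value in the gas phase plus 3.7 kcal/mol; the margin on that is 0.9 kcal/mol (so far does the span reach from its median); the margin is on the shift alone, not on how true the continuum model is. This step's barrier by the rule is 18.4 kcal/mol plus 3.7 kcal/mol, which is 22.1 kcal/mol, beside 21.8 kcal/mol computed in the conductor-like model of acetonitrile, so that 0.3 kcal/mol lies between the two, inside the margin; the barrier in the gas phase, left as it is, lies 3.4 kcal/mol from the value computed in the conductor-like model of acetonitrile.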